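How close can a forecast from the structures alone come to the calculation on this chlorinated ring and this alkyne?

Let us begin with what the forecaster could see, and what it could not. It saw the structures and the bonds that change. It saw no number of the calculation. The step it looked at is this: `Cl[C:9]1=[CH:5][CH:4]=[CH:6]CC1.C[C:7]#[C:2]C#N>>C[C:7]1=[C:2](C#N)[C@H:6]2CC[C@:9]1(Cl)[CH:5]=[CH:4]2`. Partner A is `Cl[C:9]1=[CH:5][CH:4]=[CH:6]CC1`, which bears C4, C5, C6 and C9, and partner B is `C[C:7]#[C:2]C#N`, which bears C2 and C7. As drawn, from left to right, this step is a Diels-Alder reaction with an alkyne as the dienophile.

Before any reasoning, read the drawing atom by atom. Partner A is a six-membered ring. C9 carries the chlorine and is double-bonded to C5. C5 is joined to C4, and C4 is double-bonded to C6. The two methylene groups of the ring link C6 back to C9. In partner B, C7 carries a methyl group, C2 carries the cyano group, and a triple bond joins them. Two bonds form, C9-C7 and C6-C2, so a new ring closes. On the product side, C5-C4 rises to a double bond, while C9-C5 and C4-C6 each drop to a single bond. C7-C2 is drawn there as a double bond.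

Now the reasoning. The forecaster reasoned that the cyano group on C2 should make the alkyne a moderately activated partner. It reasoned that the ring should help by holding the diene in the reactive arrangement. The methyl group on C7 and the chlorine on C9 should each add a mild cost. From these points the forecaster reasoned its way to a figure for the barrier. The forecaster expected C6-C2 to be the shorter and more advanced bond because of the cyano group on C2 and the absence of a substituent on C6, though the first reason is mistaken: the cyano group makes the far carbon, C7, the electrophilic end and would normally advance the bond there. It expected C9-C7 to be the longer bond because of the chlorine on C9 and the methyl group on C7. The forecaster reasoned that two strong bonds would form out of weak contacts, and it concluded that the transition state should be central.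

Now let us turn to the calculation, one item at a time. The optimised saddle point has a single imaginary frequency of 444i cm-1, and the path runs in one stage.

Start with the bond at the chlorine-bearing carbon. The structure has C9-C7 measuring 2.32 Å at the transition state, and the forecast of 2.45 Å for C9-C7 was 0.13 Å too long, which counts as a hit. The opposite end of the ring shows C6-C2 measuring 2.27 Å. The forecast of 2.20 Å for C6-C2 was 0.07 Å too short, which counts as a hit. Side by side, C9-C7 at the transition state, 2.32 Å, is longer than C6-C2, 2.27 Å. For scale, the product has C9-C7 measuring 1.53 Å at the product end of the path and C6-C2 measuring 1.53 Å. The motion across the saddle point involves both ends: C9-C7 makes up 51% of the stretching of the two forming bonds in the imaginary mode, and C6-C2 makes up 49% of the stretching of the two forming bonds in the imaginary mode.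

Lengths are one measure, and bond orders are another. Bond orders are Wiberg bond orders in the IAO basis and charges are IAO charges, at B3LYP-D3(BJ)/def2-SVP. The two forming bonds show a bond order of 0.29 for C9-C7 at the transition state and a bond order of 0.27 for C6-C2. On average the two forming bonds stand at 29% of their change in bond order, and C9-C7 and C6-C2 are about equally far along at the transition state. Taken as a pair, they have a synchronicity of 0.98 at the transition state. The blind forecast that the transition state would be central does not hold: the saddle point is early.

The remaining carbon framework completes the picture of this geometry. The diene carbons show a bond order of 1.34 for C5-C4 at the transition state, a bond order of 1.48 for C9-C5 and a bond order of 1.51 for C4-C6. The alkyne carbons show a bond order of 2.29 for C7-C2. Across the pair of molecules, partner A has given up 0.13 e of charge at the transition state, and partner B has taken up 0.13 e of charge at the transition state.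

That leaves the energy, and here we need to be clear about our terms. Here the level is ωB97M-V/def2-TZVP//B3LYP-D3(BJ)/def2-SVP in the gas phase, energies are told in electronic energy and a barrier is measured from the separated molecules, save where something else is named. The whole step has a reaction energy of -51.8 kcal/mol at ωB97M-V/def2-TZVP//B3LYP-D3(BJ)/def2-SVP in the gas phase, in electronic energy, between the separate, relaxed molecules of the two sides. It helps to split the climb into two kinds of contribution, distortion and interaction. The 17.7 kcal/mol of electronic energy to distort partner A, the 16.3 kcal/mol of electronic energy to distort partner B and the electronic interaction energy of -17.5 kcal/mol between them add up to the barrier of 16.5 kcal/mol in electronic energy above the separated molecules at B3LYP-D3(BJ)/def2-SVP in the gas phase. The climb on the reference footing comes out as a barrier of 22.4 kcal/mol at ωB97M-V/def2-TZVP//B3LYP-D3(BJ)/def2-SVP in the gas phase, in electronic energy, above the separated molecules, and the blind forecast of 23.0 kcal/mol for the barrier in electronic energy above the separated molecules at ωB97M-V/def2-TZVP//B3LYP-D3(BJ)/def2-SVP in the gas phase was 0.6 kcal/mol too high, which counts as a hit.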